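Which bonds change in the step below, and what does its barrier say for a further step of its class? In `CC[S:2]([CH2:9][CH3:1])=[N:6]S(=O)(=O)C(F)(F)F>>[CH2:1]=[CH2:9].CC[S:2][NH:6]S(=O)(=O)C(F)(F)F`, the reactant `CC[S:2]([CH2:9][CH3:1])=[N:6]S(=O)(=O)C(F)(F)F` has sulfur S2 at its centre: S2 carries two ethyl groups and is drawn with a double bond to N6, and N6 carries the trifluoromethylsulfonyl group. In the labelled ethyl group, the methylene carbon C9 stands on S2 and the methyl carbon C1 stands on C9, with H1 as one of the three hydrogens of C1. N6 bears no hydrogen as drawn. As drawn, from left to right, this step is a syn elimination of a sulfilimine over five centres, the nitrogen taking the beta hydrogen, giving an alkene and a sulfenamide. The five reacting atoms are S2, C9, C1, H1 and N6. H1-C1 breaks, C9-S2 breaks and H1-N6 forms, while C1-C9 rises to a double bond. The products are the ethene `[CH2:1]=[CH2:9]`, made of C1 and C9, and the sulfenamide `CC[S:2][NH:6]S(=O)(=O)C(F)(F)F`, in which S2 bears one ethyl group and a single bond to N6, and N6 bears the former H1 and the sulfonyl group. Harmonic frequencies, geometries and energies all come from B3LYP-D3(BJ)/def2-SVP; an ideal gas, 1 atm, 298.15 K; both barriers are heights above the reactant at its lowest located minimum; throughout this class one molecule passes through the saddle point. To reach a free energy of activation the electronic barrier is corrected for zero-point energy, for thermal enthalpy and, through minus the temperature times its change, for entropy. This step has an electronic barrier of 24.6 kcal/mol; in free energy it stands at 21.0 kcal/mol: a correction of -3.6 kcal/mol. 95 steps of the class are counted: their median correction is -3.6 kcal/mol, and four of five run from -4.2 kcal/mol to -3.1 kcal/mol; this step's correction lies inside that range. The electronic barrier of a further step, lowered by 3.6 kcal/mol, estimates the barrier in free energy; the margin, 0.6 kcal/mol, was enough for at least four in five counted steps. Checked on this step itself: 21.0 kcal/mol from the rule, 21.0 kcal/mol from the calculation, a distance of 0.0 kcal/mol, inside the margin. With the geometries unchanged, a better level, ωB97M-V/def2-TZVP, gives this step an electronic barrier of 36.5 kcal/mol.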